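Two bonds have to change hands in `C/[N:1]=[C:8](CC#N)/[CH:4]=[C:7](/C)[O:2][C:6](C)=O>>C[N:1](/[C:8](CC#N)=[CH:4]\[C:7](C)=[O:2])[C:6](C)=O`: N1-C6 forms and O2-C6 breaks, as the acetyl carbon C6 moves from oxygen to nitrogen. The starting molecule is an open chain with an imine at one end and an enol acetate at the other. N1 carries a methyl group and is double-bonded to C8. C8 carries a cyanomethyl group, a methylene with the cyano group on it, and is joined by a single bond to C4, a carbon with one hydrogen. C4 is double-bonded to C7, and C7 carries a methyl group and O2. O2 is the ester oxygen and holds C6, the carbonyl carbon of the acetyl group. The chain from O2 through C7, C4 and C8 to N1 has five atoms, with C6 bonded to one end of it. In the same step, C8-C4 and C7-O2 each rise to a double bond, while N1-C8 and C4-C7 each drop to a single bond. In the product N1 is an amide nitrogen, bearing the acetyl group, its methyl group and C8, and O2 is the ketone oxygen on C7. Of this reaction's class 36 reactions are computed by us and summarised on a card (the numbers of one class's reactions, counted together); each is, as drawn, a 1,5-shift of an acyl group from oxygen to nitrogen; without exception they start from a 3-(methylimino)prop-1-enyl carboxylate, carbonate, carbamate or thiocarbonate, a 3-(methylimino)prop-1-enyl acetate with a group at position 2, a 3-iminoprop-1-enyl acetate with a carbon group other than methyl on nitrogen, or a 3-(methylimino)prop-1-enyl carboxylate with methyl at position 1 (the carbon that bears oxygen) and a carbon group at position 3 (the imine carbon). All energies here are electronic, at ωB97M-V/def2-TZVP//B3LYP-D3(BJ)/def2-SVP in the gas phase, and a barrier is measured from the minimum at the reactant end of the path. 10.2 kcal/mol is the card's median barrier, and 7.3 kcal/mol to 15.5 kcal/mol holds eight of ten of its barriers. With each member left out in turn, the median of the others misses its barrier by 2.1 kcal/mol on the mean and comes within two kcal/mol for 58% of them. Without this reaction in the count the card's median, its estimate, is 10.3 kcal/mol. This reaction's barrier from the calculation itself is 5.3 kcal/mol. The range of eight in ten of the card's barriers has this one under its lower end. The estimate is 5.0 kcal/mol too high; this miss is larger than the card's mean error, 2.1 kcal/mol. At the saddle point, eight of ten of the card's reactions show N1-C6 at 1.83 Å to 1.88 Å; estimate 1.84 Å, calculation 1.86 Å; eight of ten of the card's reactions show O2-C6 at 1.50 Å to 1.60 Å; estimate 1.54 Å, calculation 1.58 Å.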